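Let us start with the step as it is drawn: `C/[CH:3]=[CH:1]/[CH-:2][N+:8]#[C:4]c1cccc(C#N)c1>>C[C@@H:3]1[CH:1]=[CH:2][N:8]=[C:4]1c1cccc(C#N)c1`. What sits on the atoms that matter? Take the left-hand side. C3 carries a methyl group and is doubly bonded to C1. C1 is joined to C2, and C2 bears a formal negative charge. Next along the chain comes N8, with a formal positive charge, and N8 is triply bonded to C4. C4 carries a benzene ring, and that ring has a cyano group in the meta position.

Now compare the right-hand side. C4-C3 forms, and it is the one new bond in the drawing. Count around the new ring: C3, C1, C2, N8, C4. That makes a ring of five atoms, and the product as drawn has no formal charges left. C1-C3 drops to a single bond, C4-N8 drops to a double bond, and C2-C1 rises to a double bond. C3 now holds the methyl group at a stereocentre. The step drawn here, read from left to right, is a 1,5-electrocyclisation of a C-vinyl nitrile ylide.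

The saddle point and the minima on both sides were optimised at B3LYP-D3(BJ)/def2-SVP, and the remaining levels are single points on those same structures. How high is the barrier to this ring closure? And what number does each level give for it? What follows is electronic energy at B3LYP-D3(BJ)/def2-SVP in the gas phase, with each barrier counted from the reactant at its lowest located minimum, wherever nothing else is named.

For the closure of C4-C3, the calculation gives a 12.0 kcal/mol barrier at B3LYP-D3(BJ)/def2-SVP in the gas phase, in electronic energy, above the reactant at its lowest located minimum. What comes from the single points? The first of them yields a 12.7 kcal/mol barrier at M06-2X/def2-TZVP//B3LYP-D3(BJ)/def2-SVP in the gas phase, in electronic energy, above the reactant at its lowest located minimum. The second yields an 11.4 kcal/mol barrier at ωB97X-D/def2-TZVP//B3LYP-D3(BJ)/def2-SVP in the gas phase, in electronic energy, above the reactant at its lowest located minimum.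

What about the whole step, from the open chain to the ring? Here the calculation gives a reaction energy of -40.0 kcal/mol at B3LYP-D3(BJ)/def2-SVP in the gas phase, in electronic energy, between the reactant and the product, each at its lowest located minimum. Next comes a reaction energy of -45.1 kcal/mol at M06-2X/def2-TZVP//B3LYP-D3(BJ)/def2-SVP in the gas phase, in electronic energy, between the reactant and the product, each at its lowest located minimum. The third value is a reaction energy of -46.5 kcal/mol at ωB97X-D/def2-TZVP//B3LYP-D3(BJ)/def2-SVP in the gas phase, in electronic energy, between the reactant and the product, each at its lowest located minimum.

You now have all the barriers in front of you, so take each single point in turn against the level of the geometry. In electronic energy in the gas phase, the change from B3LYP-D3(BJ)/def2-SVP to M06-2X/def2-TZVP//B3LYP-D3(BJ)/def2-SVP moves the barrier, counted from the reactant at its lowest located minimum, by 0.7 kcal/mol: the two values count as about the same. And the remaining one? In electronic energy in the gas phase, the change from B3LYP-D3(BJ)/def2-SVP to ωB97X-D/def2-TZVP//B3LYP-D3(BJ)/def2-SVP moves the barrier, counted from the reactant at its lowest located minimum, by 0.6 kcal/mol: the two values count as about the same.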